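`C[N+:7](C)([C@H:8](C=O)[CH:1]=[CH2:2])[O-:6]`

C2-O6 has to be made and C8-N7 has to be broken in the reaction `C[N+:7](C)([C@H:8](C=O)[CH:1]=[CH2:2])[O-:6]>>C[N:7](C)[O:6][CH2:2]/[CH:1]=[CH:8]\C=O`. The step drawn here, read from left to right, is a [2,3]-Meisenheimer rearrangement of an allylic amine oxide. In the reactant, N7 carries a formal positive charge and bears two methyl groups, O6 with a formal negative charge, and the stereogenic carbon C8. C8 bears one hydrogen, a formyl group and a vinyl group through C1, and C2 is the methylene end of that vinyl group. In the step, C2-O6 forms and C8-N7 breaks, while C2-C1 drops to a single bond and C1-C8 rises to a double bond. In the product, both formal charges are gone, O6 links N7 to the new methylene carbon C2, and C8 bears one hydrogen, the formyl group and the double bond to C1, with C2 and the formyl group drawn cis across it. The geometries come from B3LYP-D3(BJ)/def2-SVP; the barriers, electronic energies in the gas phase, count from the reactant at its lowest located minimum. From B3LYP-D3(BJ)/def2-SVP to ωB97M-V/def2-TZVP this step's barrier goes from 5.8 kcal/mol to 14.4 kcal/mol: by +8.6 kcal/mol. The 91 steps of its class computed alike show +10.7 kcal/mol in the median for that change, eight of ten between +8.9 kcal/mol and +11.9 kcal/mol: this step lies under the lower end of that span. For a next step of this class computed alike, add the class's median to its barrier at B3LYP-D3(BJ)/def2-SVP and allow 1.8 kcal/mol either way for the barrier at ωB97M-V/def2-TZVP: in eight of ten cases or more a counted step stayed within the allowance. If nothing is added, this step's barrier at B3LYP-D3(BJ)/def2-SVP is 8.6 kcal/mol off the one at ωB97M-V/def2-TZVP; the class's median added gives a sum of 16.5 kcal/mol, 2.1 kcal/mol away: outside the allowance. None of the 91 steps counted is this step.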